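The reacting atoms of `C[Si](C)(C)/[CH:9]=[CH:4]/[CH2:2][SiH3:8]` carry two different silicon groups at opposite ends of a three-carbon unit. C9 is an alkene carbon bearing a trimethylsilyl group and one hydrogen. Next to it stands C4, the other alkene carbon, which bears one hydrogen and is joined to C2. C2 is a methylene carbon, and its remaining bond goes to Si8, the silicon of an unsubstituted silyl group with three hydrogens. The double bond C4=C9 is drawn trans, with the trimethylsilyl group and C2 on opposite sides of it. The product is `C[Si](C)(C)[C@@H:9]([CH:4]=[CH2:2])[SiH3:8]`. The step drawn here, read from left to right, is a 1,3-silyl shift of an allylsilane. Si8 travels from one end of the three-carbon unit to the other, and it arrives at the carbon that already holds the trimethylsilyl group. Si8-C9 forms and Si8-C2 breaks. C2-C4 rises to a double bond, and C4-C9 drops to a single bond. The labelled atoms thus change their roles. C2 starts as a methylene carbon bonded to silicon and ends as the terminal methylene end of a vinyl group, still with its two hydrogens. C4 keeps its one hydrogen and becomes the inner carbon of that vinyl group. C9 starts as an alkene carbon and ends as a saturated carbon with four different substituents: the trimethylsilyl group, the silyl group of Si8, the vinyl group and one hydrogen. It is drawn as a stereocentre with a defined configuration. In the reactant, three carbons separate the two silicon atoms; in the product, C9 alone stands between them. The trimethylsilyl group stays on C9 on both sides of the arrow, and the silyl group keeps its three hydrogens. Reactant and product are isomers, and each holds one carbon-carbon double bond and one carbon-carbon single bond within the three-carbon unit. A bond's progress is the share made of its change in Wiberg bond order from end to end of the path; the energies, electronic, in the gas phase, at B3LYP-D3(BJ)/def2-SVP, count from the minimum at the reactant end of the path. The barrier comes to 48.1 kcal/mol, the reaction energy to -0.7 kcal/mol. At the saddle point Si8-C9 measures 2.35 Å (bond order 0.26) and Si8-C2 measures 2.34 Å (bond order 0.26). The 45 steps of its class, computed alike, have a median of 52% for how far the two forming and breaking bonds have come at the saddle point, and eight of ten lie between 50% and 54%; here it is 50% on the mean: this step lies at the lower edge of that span, within a point of its end. Of these steps the half with a reaction energy of +4.2 kcal/mol or under has its saddle points at a median of 51%, the other half at 53%: in this class the bonds have come less far at the saddle points of the less uphill steps; this step is of the less uphill half. Its class beside two others computed alike, in the order of their median reaction energies; each gives that median and the median of how far the bonds have come at the saddle points: an intramolecular Diels-Alder reaction, 333 steps: -36.3 kcal/mol, 35%; a loss of carbon dioxide from a beta-lactone ([2+2] cycloreversion to an alkene), 167 steps: -14.9 kcal/mol, 59%; this step's class, 45 steps: +4.2 kcal/mol, 52%. In 0 of every 100 steps of this step's class the bond that stands in Si8-C9's place is further along at the saddle point than the one in Si8-C2's, in 100 the other way round; in 0 the two are level or no call can be made; in this step Si8-C2 is the further along. Eight of ten or more of the steps of this step's class keep within 2 points of its median; allow for as much on a next step of the class; less far the less uphill that next step is.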